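The question is which bonds change in this step and how its computed barrier stands within its class. Read off the structures, the step is `CC[N:7](/[CH:6]=[N:8]/CC#N)[C:9](C)=O>>CC/[N:7]=[CH:6]/[N:8](CC#N)[C:9](C)=O`. The step drawn here, read from left to right, is a 1,3-shift of an acyl group between the two nitrogens of an amidine. In the reactant, N7 is bonded to three carbons: that of an ethyl group, the carbonyl carbon C9 of an acetyl group, and C6. C9 carries a methyl group and a doubly bonded oxygen. C6 bears one hydrogen and stands between the two nitrogens, single-bonded to N7 and double-bonded to N8. N8 has one further neighbour, the methylene carbon of a cyanomethyl group, whose cyano group ends the chain. N8 lies two bonds from N7 through C6, and C9 passes from N7 to N8. C9-N7 breaks, and C9-N8 forms as a new bond. N7-C6 rises to a double bond, and C6-N8 drops to a single bond. N7 has three neighbours in the reactant and two in the product, and N8 has two in the reactant and three in the product. The structures are the gas-phase ones throughout, and a solvent model is laid on them in single-point calculations; as its zero a barrier has the reactant at its lowest located minimum; every barrier here is an electronic energy at B3LYP-D3(BJ)/def2-SVP. For this step the calculation gives a barrier of 41.0 kcal/mol in the gas phase and of 40.6 kcal/mol in a conductor-like polarizable continuum model of toluene, a shift of -0.4 kcal/mol with the change of medium. Taking the 86 counted steps of the class together, the median shift of the barrier is -1.1 kcal/mol; eight of ten lie between -2.0 kcal/mol and -0.4 kcal/mol; this step, itself counted, lies at the upper edge of that span. As for a further step of this class, its barrier in the gas phase less 1.1 kcal/mol stands for the one in the conductor-like model of toluene, plus or minus 0.9 kcal/mol (so far does the span reach from its median); the margin tells how well the one medium's barrier can stand in for the other's, nothing on the continuum model's accuracy; at 0.9 kcal/mol the margin is over half of the median's 1.1 kcal/mol: the rule says which way the barrier shifts rather than how far. With this step's own numbers the rule reads 41.0 kcal/mol less 1.1 kcal/mol, or 39.9 kcal/mol; in the conductor-like model of toluene the calculation finds 40.6 kcal/mol; the two lie 0.7 kcal/mol apart, inside the margin; without the 1.1 kcal/mol of the rule the gap is 0.4 kcal/mol, the smaller of the two: here the 1.1 kcal/mol takes the estimate further off.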